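Which bonds have to be made, and which broken, in `Br[C:8]#[N+:6][O-:5].Cc1cccc(/[CH:3]=[N:2]/C)c1>>Cc1cccc([C@@H:3]2[O:5][N:6]=[C:8](Br)[N:2]2C)c1`: C8-N2, O5-C3, or any others?

As drawn, from left to right, this step is a 1,3-dipolar cycloaddition of a nitrile oxide to an imine.

Two bonds form, C8-N2 and O5-C3, and no atom leaves: every atom of the two reactants stands in the product.

What are the two molecules? In the nitrile oxide `[O-:5][N+:6]#[C:8]Br`, C8 carries the bromine and is triply bonded to N6, which bears a positive formal charge, and O5 on N6 bears a negative one. In the imine `C/[N:2]=[CH:3]/c1cccc(C)c1`, N2 carries a methyl group, and C3 carries a hydrogen and a benzene ring with a methyl group meta to C3.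

What becomes of the multiple bonds? N2-C3 drops to a single bond, and C8-N6 is drawn double in the product.

What does the product look like? In `Cc1cccc([C@@H:3]2[O:5][N:6]=[C:8](Br)[N:2]2C)c1`, a five-membered ring runs through C3, O5, N6, C8 and N2, and the formal charges are gone. C3 is a stereocentre, drawn with one configuration.

Every barrier here is an electronic energy at B3LYP-D3(BJ)/def2-SVP; a barrier is counted from the separated molecules; the structures are the gas-phase ones throughout, and a solvent model is laid on them in single-point calculations. For this step the calculation gives a barrier of 3.6 kcal/mol in the gas phase and of 4.3 kcal/mol in a conductor-like polarizable continuum model of toluene: a change of +0.7 kcal/mol. Taking the 73 counted steps of the class together, eight of ten shifts lie from +0.4 kcal/mol to +1.7 kcal/mol, around a median of +1.1 kcal/mol; this step belongs to those counted and lies within that span. With a further step of the class in view, the estimate of the barrier in the conductor-like model of toluene is the value in the gas phase plus 1.1 kcal/mol, the margin being 0.7 kcal/mol, the farthest that the span runs from its median; the margin tells how well the one medium's barrier can stand in for the other's, nothing on the continuum model's accuracy; the margin of this class is larger than half of its median shift (0.7 kcal/mol against 1.1 kcal/mol): in eight of ten counted steps the barrier shifts the same way, by +0.4 kcal/mol at one end and +1.7 kcal/mol at the other. On the present step 3.6 kcal/mol plus 1.1 kcal/mol comes out at 4.7 kcal/mol; the barrier computed in the conductor-like model of toluene is 4.3 kcal/mol, a distance of 0.4 kcal/mol, inside the margin; without the 1.1 kcal/mol of the rule the gap is 0.7 kcal/mol.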